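`COC(=O)[C@:8]12[C@](C)(F)C[C@H:2]([CH:9]=[CH:7]1)[O:5][C:1]2=O`

Two bonds have to break on this board, C8-C1 and C2-O5, and we write the step out with those labels in place: `COC(=O)[C@:8]12[C@](C)(F)C[C@H:2]([CH:9]=[CH:7]1)[O:5][C:1]2=O>>COC(=O)[C:8]1=[CH:7][CH:9]=[CH:2]C[C@@]1(C)F.O=[C:1]=[O:5]`. The step drawn here, read from left to right, is a retro-Diels-Alder loss of carbon dioxide from the bicyclic adduct of a 2-pyrone and an alkene.

Let us read the left side slowly. C8 and C2 are the two bridgeheads of the bicyclic skeleton, and three bridges of two atoms each run between them. One bridge is C7 and C9, with the double bond between them. Another is the lactone unit, C1 with its carbonyl oxygen and O5, where C1 is bonded to C8 and O5 to C2. The third is a pair of carbons: the one on C8 carries a methyl group and a fluorine, and the other is a methylene on C2. C8 also carries the ester group.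

Now the right side. Cut C8-C1 and C2-O5 and the lactone bridge leaves as carbon dioxide, where O5-C1 rises to a double bond. What stays behind is a six-membered ring with the ester group, the methyl group and the fluorine still on it. In that ring, C8-C7 rises to a double bond, C9-C2 rises to a double bond, and C7-C9 drops to a single bond.

That much the drawing tells us; the path it leaves open, and for the path we fix our terms. What follows is electronic energy at B3LYP-D3(BJ)/def2-SVP in the gas phase wherever nothing else is named, with each barrier counted from the minimum at the reactant end of the path. Bond orders are Wiberg bond orders in the IAO basis.

Where on the path does the transition state lie? The transition state comes at 50% of the stretch of the path in which the bonds change. The bonds to read at that point are C8-C1 and C2-O5. At 50% of the stretch of the path in which the bonds change the electronic energy at B3LYP-D3(BJ)/def2-SVP in the gas phase is 27.7 kcal/mol above the minimum at the reactant end of the path, with C8-C1 at 1.83 Å (bond order 0.56), C2-O5 at 2.14 Å (0.28).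

How high is the climb to this point? It comes out as a barrier of 27.7 kcal/mol in electronic energy above the minimum at the reactant end of the path at B3LYP-D3(BJ)/def2-SVP in the gas phase, and beside it stands a barrier of 34.4 kcal/mol in electronic energy above the minimum at the reactant end of the path at ωB97M-V/def2-TZVP//B3LYP-D3(BJ)/def2-SVP in the gas phase.

How far have the two breaking bonds come by then, counted in bond order? The two breaking bonds have made 53% of their change in bond order at the transition state, on average: by that measure (under 40% early, over 60% late) it is central; where it lies on the way, in per cent of the stretch, is another measure. The path has a single stage.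

Do C8-C1 and C2-O5 break together, or one after the other? Along the path C8-C1 lags behind C2-O5. C2-O5 is half changed at 38% of the stretch of the path in which the bonds change, and C8-C1 is half changed at 57% of that stretch.

We read the same two bonds, C8-C1 and C2-O5, once more on the other side of the transition state. At 99% of the stretch of the path in which the bonds change the electronic energy at B3LYP-D3(BJ)/def2-SVP in the gas phase is 5.6 kcal/mol above the minimum at the reactant end of the path, with C8-C1 at 2.40 Å (bond order 0.07), C2-O5 at 2.49 Å (0.02). The point at 99% of that stretch is not the path's end: its energy stands 20.0 kcal/mol above the minimum at the product end of the path. For the step the calculation gives a reaction energy of -14.4 kcal/mol in electronic energy between the minima at the two ends of the path at B3LYP-D3(BJ)/def2-SVP in the gas phase.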